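In `CC/[C:4]([CH:3]=[O:5])=[C:9](\C)[CH3:8]>>CC/[C:4](=[CH:3]/[OH:5])[C:9](C)=[CH2:8]`, C9 carries two methyl groups, and the carbon of one of them is C8, the atom that holds H8. C9 is joined by a double bond to C4, which carries an ethyl group and the formyl group made up of C3 and O5. The migrating hydrogen H8 therefore starts on a methyl carbon and ends on the formyl oxygen, where it is part of a new hydroxyl group on C3. The step drawn here, read from left to right, is a [1,5] sigmatropic shift of hydrogen from a methyl group, cis to the carbonyl group, to the oxygen of an enone or enal, giving a dienol. The bond H8-C8 breaks and the bond H8-O5 forms. In the same step, as drawn, C8-C9 rises to a double bond and C4-C3 rises to a double bond, while C9-C4 drops to a single bond and C3-O5 drops to a single bond.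

The saddle point of this step and the minima on both sides were optimised at B3LYP-D3(BJ)/def2-SVP in the gas phase. Two questions are open. How high is the barrier on these structures, and how far does the number differ from level to level? Energies are given in electronic energy at B3LYP-D3(BJ)/def2-SVP in the gas phase, unless something else is named, and a barrier is counted from the reactant at its lowest located minimum. For the saddle point, the calculation gives a 26.9 kcal/mol barrier above the reactant at its lowest located minimum, in electronic energy at B3LYP-D3(BJ)/def2-SVP in the gas phase. Between the two ends of the step stands a reaction energy of 9.6 kcal/mol between the reactant and the product, each at its lowest located minimum, in electronic energy at B3LYP-D3(BJ)/def2-SVP in the gas phase.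

Every other level is a single point on those optimised structures. Take ωB97M-V/def2-TZVP next. The saddle point now comes out with a 29.6 kcal/mol barrier above the reactant at its lowest located minimum, in electronic energy at ωB97M-V/def2-TZVP//B3LYP-D3(BJ)/def2-SVP in the gas phase, and the two ends of the step are separated by a reaction energy of 7.7 kcal/mol between the reactant and the product, each at its lowest located minimum, in electronic energy at ωB97M-V/def2-TZVP//B3LYP-D3(BJ)/def2-SVP in the gas phase. From B3LYP-D3(BJ)/def2-SVP to ωB97M-V/def2-TZVP//B3LYP-D3(BJ)/def2-SVP the barrier, counted from the reactant at its lowest located minimum, rises by 2.7 kcal/mol; both barriers are in electronic energy in the gas phase.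

What do single points at ωB97X-D/6-311+G(d,p) give for the same step? The saddle point here has a 29.9 kcal/mol barrier above the reactant at its lowest located minimum, in electronic energy at ωB97X-D/6-311+G(d,p)//B3LYP-D3(BJ)/def2-SVP in the gas phase. The two ends of the step show a reaction energy of 8.6 kcal/mol between the reactant and the product, each at its lowest located minimum, in electronic energy at ωB97X-D/6-311+G(d,p)//B3LYP-D3(BJ)/def2-SVP in the gas phase. From B3LYP-D3(BJ)/def2-SVP to ωB97X-D/6-311+G(d,p)//B3LYP-D3(BJ)/def2-SVP the barrier, counted from the reactant at its lowest located minimum, rises by 3.0 kcal/mol; both barriers are in electronic energy in the gas phase.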